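`O=[C:4]([N:7]=[N+:1]=[N-:9])[c:8]1ccccc1Cl`

Which bonds have to be made and broken among C8, C4, N7 and N1? You read them off the reaction as drawn: `O=[C:4]([N:7]=[N+:1]=[N-:9])[c:8]1ccccc1Cl>>[N:9]#[N:1].O=[C:4]=[N:7][c:8]1ccccc1Cl`. As drawn, from left to right, this step is a Curtius rearrangement.

What do you start from? You start from one molecule, the acyl azide `[N-:9]=[N+:1]=[N:7][C:4](=O)[c:8]1ccccc1Cl`. C4 is a carbonyl carbon, and it carries the azide chain through N7 and the benzene ring through C8. The chain runs from N7 through N1 to N9, with a formal plus charge on N1 and a formal minus charge on N9. The chlorine stands on the ring carbon next to C8.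

What do you get? You get two molecules: dinitrogen, `[N:9]#[N:1]`, built from N9 and N1, and the aryl isocyanate `O=[C:4]=[N:7][c:8]1ccccc1Cl`. Which bond is new on the product side? C8-N7 forms, and the ring now hangs on nitrogen. Which bonds are gone? C8-C4 breaks, and N7-N1 breaks. What happens between the atoms that stay partners? C4-N7 rises to a double bond, and C4 has two double bonds in the isocyanate, one to oxygen and one to N7. N1-N9, drawn double in the azide, is drawn triple in dinitrogen.

A reaction energy is the difference between the separate, relaxed molecules of the two sides; one set of geometries, optimised at B3LYP-D3(BJ)/def2-SVP, serves both levels; the comparison is of electronic energies in the gas phase. From B3LYP-D3(BJ)/def2-SVP to ωB97M-V/def2-TZVP this step's reaction energy goes from -50.1 kcal/mol to -59.1 kcal/mol; that is a shift of -9.0 kcal/mol. Among the 224 steps counted for this class, the median shift is -9.1 kcal/mol and eight of ten fall between -9.6 kcal/mol and -8.6 kcal/mol; among those counted, this step lies inside that span. Given a further step of the class, take 9.1 kcal/mol off its reaction energy at B3LYP-D3(BJ)/def2-SVP to estimate the one at ωB97M-V/def2-TZVP, allowing 0.5 kcal/mol, that span's farthest reach from its median; such a margin covers the move from one level to the other and says nothing of the error left at the second. Worked on this step, -50.1 kcal/mol less 9.1 kcal/mol makes -59.2 kcal/mol; the value computed at ωB97M-V/def2-TZVP is -59.1 kcal/mol; the difference, 0.1 kcal/mol, is inside the margin.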